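Let us begin with what the forecaster had in front of it: the two structures, the bonds that change, the level and the medium. It saw no number of the calculation, and no energy, length or bond order of any kind. We put on the board what it did see, and we read it slowly together: `C=CC[N:7]=[N+:4]=[N-:9].FC(F)C[C:1]#[CH:5]>>C=CC[n:7]1[n:4][n:9][cH:5][c:1]1CC(F)F`.

The step drawn here, read from left to right, is a 1,3-dipolar cycloaddition of an azide to an alkyne.

Partner A is `C=CC[N:7]=[N+:4]=[N-:9]`, which bears N4, N7 and N9, and partner B is `[CH:5]#[C:1]CC(F)F`, which bears C1 and C5.

Let us walk along the drawing. N7 carries the allyl group and stands at one end of the chain N7, N4, N9. As drawn, that chain has a formal plus on N4 and a formal minus on N9, and the product ring carries neither. C1 is the inner alkyne carbon and bears the difluoroethyl group. C5 is the terminal alkyne carbon and bears a hydrogen. Two bonds form, N7-C1 and N9-C5, and a ring of five atoms closes in the drawn product: N7, N4, N9, C5 and C1. The allyl group and the difluoroethyl group therefore end up on neighbouring ring atoms.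

Now we follow the forecaster from these structures. It judged that the allyl group on N7 would behave as a plain alkyl group. It thought that the difluoroethyl group on C1 would perturb the alkyne only weakly. It reasoned that setting the substituted nitrogen next to the substituted carbon would cost a little, and that this cost would push the barrier up a touch. For the geometry, the forecaster expected N9-C5 to be the shorter of the two new bonds at the saddle point. It reasoned that C5 would be the more open and the more electrophilic carbon. It thought that the allyl and difluoroethyl groups would get in each other's way and delay closure at N7-C1. It expected both distances to stay long beside the final ring bonds. The forecaster concluded that a strongly exothermic step with such distances would have an early transition state.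

We now open the calculation and take our questions one at a time: how long the new bonds are at the saddle point, how far they have come, and how high the climb is. At the carbon bearing the difluoroethyl group, the optimised structure has an N7-C1 distance of 2.21 Å at the transition state. The forecast of 2.30 Å for N7-C1 turned out 0.09 Å too long, which counts as a hit. At the terminal carbon we read an N9-C5 distance of 2.16 Å. The forecast of 2.15 Å for N9-C5 turned out 0.01 Å too short, which counts as a hit. Setting the two side by side, N9-C5 at the transition state, 2.16 Å, is shorter than N7-C1, 2.21 Å. For scale, the ring has an N7-C1 distance of 1.36 Å at the product end of the path and an N9-C5 distance of 1.36 Å.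

How far have the bonds come at the saddle point? By bond order is meant the Wiberg bond order in the IAO basis, at B3LYP-D3(BJ)/def2-SVP. The two new bonds carry an N7-C1 bond order of 0.26 at the transition state and an N9-C5 bond order of 0.31. Inside the partners we find an N7-N4 bond order of 1.47, an N4-N9 bond order of 2.10 and a C1-C5 bond order of 2.54. N7-C1 stands at 21% of its change in bond order, and N9-C5 stands at 23% of its change in bond order. On average the two forming bonds stand at 22% of their change in bond order. The path runs in one stage. The blind forecast that the transition state would be early holds: the saddle point is early.

Next comes the price of reaching this structure, so we fix our terms on the board. Here the level is ωB97M-V/def2-TZVP//B3LYP-D3(BJ)/def2-SVP in the gas phase, energies are told in electronic energy and a barrier is measured from the separated molecules, save where something else is named. Let us first split the climb into what each partner pays and what the pair gets back. The electronic distortion energy of partner B at B3LYP-D3(BJ)/def2-SVP in the gas phase, 9.2 kcal/mol, is smaller than that of partner A, 18.3 kcal/mol. The 18.3 kcal/mol of electronic energy to distort partner A, the 9.2 kcal/mol of electronic energy to distort partner B and the electronic interaction energy of -15.9 kcal/mol between them add up to the barrier of 11.6 kcal/mol in electronic energy above the separated molecules at B3LYP-D3(BJ)/def2-SVP in the gas phase. Turning to the frontier orbitals of the two partners, the gap from the HOMO of partner B to the LUMO of partner A at B3LYP-D3(BJ)/def2-SVP, 7.0 eV, is smaller than the gap from the HOMO of partner A to the LUMO of partner B at B3LYP-D3(BJ)/def2-SVP, 7.8 eV.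

We try the medium next. Going from the gas phase to a conductor-like polarizable continuum model of toluene at B3LYP-D3(BJ)/def2-SVP, in electronic energy, raises the barrier, counted from the separated molecules, by 1.5 kcal/mol. Going from the gas phase to a conductor-like polarizable continuum model of acetonitrile at B3LYP-D3(BJ)/def2-SVP, in electronic energy, raises the barrier, counted from the separated molecules, by 2.5 kcal/mol.

For the step from end to end, the calculation has a reaction energy of -76.4 kcal/mol in electronic energy between the separate, relaxed molecules of the two sides at ωB97M-V/def2-TZVP//B3LYP-D3(BJ)/def2-SVP in the gas phase. Now we line up the methods for the barrier itself. With the saddle point and the minima on both sides kept as optimised at B3LYP-D3(BJ)/def2-SVP, the barrier in electronic energy above the separated molecules in the gas phase comes to 11.6 kcal/mol at B3LYP-D3(BJ)/def2-SVP, 18.2 kcal/mol at B3LYP/6-31G(d), 10.7 kcal/mol at B3LYP-D3(BJ)/6-31G(d), 15.3 kcal/mol at M06-2X/6-31G(d) and 18.7 kcal/mol at ωB97M-V/def2-TZVP. The blind forecast of 22.5 kcal/mol for the barrier in electronic energy above the separated molecules at ωB97M-V/def2-TZVP//B3LYP-D3(BJ)/def2-SVP in the gas phase turned out 3.8 kcal/mol too high.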